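Start with what the forecaster had in front of it: the structures and the two bonds that change. It had no number of the calculation, no energy and no length. So you sit where it sat, with this step on the page: `O1C(c2c(cccc2C[C@@H]1[C@@H](CC(C)C)NC([C@@H](O)[C@@H]([C@@H]1CCC[N:1]1CCC[CH2:7][Br:8])O)=O)O)=O>>C1C[CH2:7][N+:1]2([C@H]([C@@H](O)[C@H](O)C(=O)N[C@@H]([C@H]3Cc4c(c(ccc4)O)C(=O)O3)CC(C)C)CCC2)C1.[Br-:8]`

The change drawn is a ring closure in which an amine drives out bromide from its own chain.

What can you read off the drawing? The reactant has a saturated five-membered nitrogen ring, and two hydroxyl groups stand on the chain next to an amide. N1 carries an arm of four carbons, and that arm ends in C7, which bears Br8. N1-C7 forms and C7-Br8 breaks. The product holds two five-membered rings that share one nitrogen, which bears a formal positive charge, and beside it stands a bromide ion.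

What did the forecaster make of this? The forecaster argued that a neutral molecule creates charge here, and that nothing in the gas phase would ease the separation. That should make the step intrinsically costly. The forecaster judged bromide a good leaving group and C7 an open primary carbon. It thought the closure of a five-membered ring cheap, with only a few rotors frozen. It reasoned that the nearby hydroxyl groups and the amide hydrogen could fold around the departing bromide and ease its developing charge. That flexible chain should bring the barrier noticeably below that of a bare amine and alkyl halide.

And the shape of the saddle point? The forecaster pictured a late transition state. The bond to bromine should be strongly stretched, with the leaving group largely ionised. The new bond from N1 to C7 should be fairly advanced and clearly unfinished.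

Now you can open the calculation.

Both energies and geometries were obtained with a neural network potential named OrbMol v2.

The zero is the minimum at the start of the path, with gas-phase free energy (Grimme's treatment of low modes, 1 atm and 298 K).

What is the barrier? The reactant faces a 26.6 kcal/mol barrier. The blind forecast of 22.0 kcal/mol for the barrier lay 4.6 kcal/mol too low. One initial conformer stands behind the barrier.

And how do the two sides of the step compare? Here the calculation gives a 0.2 kcal/mol reaction energy, from one end of the path to the other, the products staying together as an ion pair.

Next, the two bonds, and what does bond order mean here? GFN2-xTB supplied the bond orders, of Wiberg's kind.

Take nitrogen and carbon. The optimised product has N1-C7 of length 1.51 Å at the path's end. The saddle point shows an N1-C7 bond order of 0.28 in the transition state, with N1-C7 at 2.11 Å at the transition state. The forecast of 2.05 Å for N1-C7 came out 0.06 Å too short.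

What about the bond to bromine? The reactant has C7-Br8 at 1.96 Å at the reactant end. The saddle point shows a C7-Br8 bond order of 0.59 in the transition state, with C7-Br8 at 2.42 Å at the saddle. The guess of 2.55 Å for C7-Br8 was 0.13 Å too long. By both the bond orders and the lengths, the transition state comes earlier than the forecaster pictured. The potential stands in for ωB97M-V with def2-TZVPD. The reaction energy is uphill only because nothing solvates the ions in the gas phase: in a polar solvent such a ring closure runs downhill, to the ammonium salt.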